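What happens to this ring, bond by bond, and how far apart do two kinds of calculation put its barrier?

Start with the groups in the drawing, `C[C@H:1]1[CH:9]=[C:2](Cl)[CH2:7][N:5]=[N:3]1>>C/[CH:1]=[CH:9]/[C:2](Cl)=[CH2:7].[N:5]#[N:3]`: a methyl group and one hydrogen sit on C1, a chlorine atom sits on C2, C9 carries one hydrogen, and C7 carries two.

The step drawn here, read from left to right, is a retro-Diels-Alder loss of dinitrogen from a 3,6-dihydropyridazine to a diene.

The reactant is a six-membered ring, and walking round it gives C1, C9, C2, C7, N5 and N3. C1 is a stereocentre, bonded to N3 on one side and to C9 on the other. C7 is the methylene carbon of the ring, bonded to C2 and to N5. The ring's one carbon-carbon double bond is C9-C2, with the chlorine on its C2 end. The two nitrogens are joined by a double bond, N5-N3, and neither carries a hydrogen or a group. Each is tied to one ring carbon: N3 to C1 and N5 to C7.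

Two bonds break, C1-N3 and C7-N5, and these are the two links that hold the nitrogen pair in the ring. N5-N3 rises to a triple bond, and dinitrogen leaves as a molecule of its own. Among the carbons, C1-C9 rises to a double bond, C2-C7 rises to a double bond, and C9-C2 drops to a single bond. What remains is an open chain of four carbons, a diene. C1, a stereocentre in the ring, now bears the methyl group and one hydrogen on the trans double bond C1-C9, and C7 is a methylene end on C2-C7, next to the chlorine on C2.

On geometries from B3LYP-D3(BJ)/def2-SVP throughout: electronic energies in the gas phase, with barriers from the reactant at its lowest located minimum. Between B3LYP-D3(BJ)/def2-SVP and ωB97M-V/def2-TZVP this step's barrier moves by +3.1 kcal/mol: from 8.8 kcal/mol to 11.9 kcal/mol. In its class, 326 steps computed alike, the same change comes to +3.3 kcal/mol in the median and to between +2.5 kcal/mol and +4.4 kcal/mol in eight of ten: this step lies inside that span. Add the class's median to a barrier at B3LYP-D3(BJ)/def2-SVP: in eight of ten or more of these steps the sum lay within 1.1 kcal/mol of the barrier at ωB97M-V/def2-TZVP; on a next step of the class allow for as much. On this step itself 8.8 kcal/mol with the median added gives 12.1 kcal/mol, 0.2 kcal/mol from the 11.9 kcal/mol at ωB97M-V/def2-TZVP: within that allowance.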